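The step as drawn is `c1(O[C@@H]2O[C@@H]([C@H]([C@@H]([C@H]2O)O)O)CO[C@@H]2OC[C@H]([C@H](O)[C@H]2O)O)ccc([c:4]c1OC)OC[CH:3]=[CH2:5]>>O[C@H]1[C@@H]([C@H]([C@@H](OC1)OC[C@@H]1[C@@H](O)[C@@H]([C@@H](O)[C@@H](O1)Oc1ccc2OC[CH:3][CH2:5][c:4]2c1OC)O)O)O`. In the reactant, C4 is a ring carbon of the arene that carries the unpaired electron and no substituent. One neighbour of C4 bears the allyloxy group and the other bears the methoxy group; the next ring carbon beyond the methoxy carbon carries the oxygen that links the arene to the sugar unit. In the allyl group, C3 is the inner alkene carbon, bonded to the methylene next to the ether oxygen, and C5 is the terminal methylene end. The drawing shows a six-membered ring closure by an aryl radical on an allyl group. C5-C4 forms as the one new bond, and C5-C3 turns into a single bond. The product carries the unpaired electron on C3, a member of the new ring. Two questions of geometry come up here. How far apart are C5 and C4 in the transition state, and how long is C5-C3 there, set beside the alkene of the reactant? The drawn double bond shows C5-C3 measuring 1.32 Å at the start of the path. The transition state has C5-C4 of length 2.34 Å at the transition state alongside C5-C3 measuring 1.35 Å at the transition state. The product has C5-C4 measuring 1.51 Å in the path's last minimum and C5-C3 measuring 1.48 Å at the product end. Then the energy: what is the barrier, and where does the step finish? Coordinates and energies stem from OrbMol v2, which is a neural network potential. For the energies, the scale is gas-phase free energy (298 K and 1 atm, low modes after Grimme), from the path's first minimum. Closure of the ring at C4 meets a 9.1 kcal/mol barrier. Overall, the step has a reaction energy of -34.7 kcal/mol from start to end of the path. The path was followed from one starting conformer. The potential imitates ωB97M-V in def2-TZVPD.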